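The bonds at issue in `[NH:5]=[CH2:1].C=[C:3](C)[C:2](=O)NO>>C=[C:3](C)[CH2:1][NH:5][C:2](=O)NO` are C1-C3 and N5-C2, which form, and C2-C3, which breaks. A carbon-carbon bond forms, a carbon-nitrogen bond forms, a carbon-carbon bond breaks and a carbon-nitrogen double bond becomes a single bond: this step and the other members of its class, steps that start from two molecules, taken from a public data set and computed anew, share this pattern of bonds. The class takes in which changing bonds share an atom and leaves out all else in a structure; in size the members go up to 10 non-hydrogen atoms. The smaller molecule is methanimine, the simplest imine: C1 is its carbon, bearing two hydrogens, and N5 is its nitrogen, bearing one hydrogen. The larger molecule is a hydroxamic acid built on a methacryloyl group. Its C3 is the inner alkene carbon, bearing a methyl group and doubly bonded to a terminal methylene carbon. Its C2 is the carbonyl carbon, attached to C3 on one side and on the other to a nitrogen that carries one hydrogen and a hydroxy group. C1 and N5 come from the imine, and C2 and C3 come from the hydroxamic acid. At the saddle point these reacting atoms form a ring of four atoms. C1-N5 drops to a single bond. In the product, `C=[C:3](C)[CH2:1][NH:5][C:2](=O)NO`, C1 is a methylene link joining C3 to N5, and C3 bears C1 where it bore the carbonyl carbon. N5 now bears C2, and C2 has become the carbonyl carbon of a hydroxyurea, flanked by two nitrogens. Gas phase, electronic energies, barriers from the separated molecules; the geometries come from B3LYP-D3(BJ)/def2-SVP. 64.8 kcal/mol at B3LYP-D3(BJ)/def2-SVP, 67.5 kcal/mol at ωB97M-V/def2-TZVP: this step's barrier moves by +2.7 kcal/mol between the two. Eight of ten of the 44 steps of its class computed alike show a move between +3.4 kcal/mol and +7.5 kcal/mol, with a median of +5.5 kcal/mol: this step lies under the lower end of that span. A next step of this class computed alike: its barrier at B3LYP-D3(BJ)/def2-SVP plus the class's median, give or take 2.1 kcal/mol, is what to expect at ωB97M-V/def2-TZVP: it held in eight of ten or more of these steps. Taken as it is, this step's barrier at B3LYP-D3(BJ)/def2-SVP misses the one at ωB97M-V/def2-TZVP by 2.7 kcal/mol; with the median added it reads 70.3 kcal/mol and misses by 2.8 kcal/mol: outside the allowance; here the barrier at B3LYP-D3(BJ)/def2-SVP taken as it is lies nearer than the sum. This step is itself among the 44 steps counted.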